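The drawing gives this reaction: `COC(=O)[C:6]([C:8](C(F)(F)F)=[CH2:5])=[N+:4]=[N-:7]>>COC(=O)[C:6]1=[C:8](C(F)(F)F)[CH2:5][N:7]=[N:4]1`. The step drawn here, read from left to right, is a 1,5-electrocyclisation of a vinyldiazo compound to a 3H-pyrazole.

Which groups sit on or next to the reacting atoms? C6 carries the diazo group, with N4 bonded to it and N7 at the end of the chain; N4 bears a formal plus charge and N7 a formal minus charge. The methyl ester group also sits on C6. C8, the neighbour of C6, bears the trifluoromethyl group and is joined by a double bond to C5, a methylene end with two hydrogens.

Which atoms have to meet? The chain runs C5, C8, C6, N4, N7, and its two ends are C5 and N7. The new bond C5-N7 forms between them.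

What becomes of the carbon chain? C5-C8 drops to a single bond, C8-C6 rises to a double bond, and the adjoining C6-N4 drops to a single bond.

What is new in the product `COC(=O)[C:6]1=[C:8](C(F)(F)F)[CH2:5][N:7]=[N:4]1`? It has a five-membered ring of three carbons and two nitrogens, and its formal charges are gone. C5 now bears N7 beside C8 and its two hydrogens.

Barriers from the reactant at its lowest located minimum, in electronic energy, in the gas phase, on geometries optimised at B3LYP-D3(BJ)/def2-SVP. This step's barrier reads 38.1 kcal/mol at M06-2X/def2-TZVP and 34.3 kcal/mol at ωB97M-V/def2-TZVP, a move by -3.8 kcal/mol. In its class, 65 steps computed alike, the same change comes to -3.4 kcal/mol in the median and to between -3.8 kcal/mol and -3.0 kcal/mol in eight of ten: this step lies at the lower edge of that span. For a next step of this class computed alike: add the class's median to the barrier at M06-2X/def2-TZVP and allow for 0.4 kcal/mol: in eight of ten or more of these steps the sum lay that near the barrier at ωB97M-V/def2-TZVP. Left as it stands, this step's 38.1 kcal/mol at M06-2X/def2-TZVP lies 3.8 kcal/mol from its barrier at ωB97M-V/def2-TZVP; once the median is added the distance is 0.4 kcal/mol (the sum: 34.7 kcal/mol): within the allowance. The 65 steps counted include this step.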